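A forecaster working blind had the drawn structures, the list of changing bonds, the level and the medium in view, and it had no number of the calculation. The reaction as drawn is `FC(F)[C:4]#[CH:2].C[BH:5]C>>C[B:5](C)[C:4](C(F)F)=[CH2:2]`. As drawn, from left to right, this step is a hydroboration of an alkyne by a free monomeric borane, boron and hydrogen adding to one side over four centres. Partner A is `[CH:2]#[C:4]C(F)F`, which bears C2 and C4, and partner B is `C[BH:5]C`, which bears H5 and B5. In the drawing, C4 carries the difluoromethyl group and C2 is the terminal carbon of the triple bond, with a hydrogen of its own. B5 carries two methyl groups and H5. The bonds C4-B5 and C2-H5 form and B5-H5 breaks, so boron ends on the carbon bearing the difluoromethyl group and H5 ends on the terminal carbon. The link between C4 and C2 is drawn triple on the left and double on the right.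

From these structures the forecaster reasoned that the empty p orbital on boron would engage the pi system at an early point of the path. It expected the carbon-boron bond to be well formed at the saddle point, while the boron-hydrogen bond would be stretched by a modest amount. The forecaster thought that the difluoromethyl group would make the alkyne a slightly poorer nucleophile, and that this should raise the barrier a little. It reasoned that boron going to C4 would keep partial positive charge away from the fluorinated carbon, and that the penalty would be small. The forecaster expected the forming C4-B5 bond to be somewhat longer at the saddle point than in the product. The forecaster judged that the barrier above the complex of the two partners and the two boron distances at the saddle point could each be given a figure. The forecaster concluded that the transition state would be early.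

The frontier orbitals of the two partners open the computed account. The gap from the HOMO of partner A to the LUMO of partner B at B3LYP-D3(BJ)/def2-SVP, 7.8 eV, is smaller than the gap from the HOMO of partner B to the LUMO of partner A at B3LYP-D3(BJ)/def2-SVP, 8.2 eV. For the energies, the level is ωB97M-V/def2-TZVP//B3LYP-D3(BJ)/def2-SVP in the gas phase and the energies are given in electronic energy, unless something else is named; a barrier is counted from the complex of the two partners. On the geometries optimised at B3LYP-D3(BJ)/def2-SVP, the saddle point's and those of the minima on both sides, the barrier in electronic energy above the complex of the two partners in the gas phase comes to 6.7 kcal/mol at B3LYP-D3(BJ)/def2-SVP, 7.2 kcal/mol at B3LYP-D3(BJ)/6-31G(d), 7.5 kcal/mol at M06-2X/def2-TZVP, 1.5 kcal/mol at PBE0-D3(BJ)/def2-SVP and 6.9 kcal/mol at ωB97M-V/def2-TZVP. The blind forecast of 9.0 kcal/mol for the barrier in electronic energy above the complex of the two partners at ωB97M-V/def2-TZVP//B3LYP-D3(BJ)/def2-SVP in the gas phase came out 2.1 kcal/mol too high. Over the whole step the calculation gives a -53.2 kcal/mol reaction energy in electronic energy between the minima at the two ends of the path at ωB97M-V/def2-TZVP//B3LYP-D3(BJ)/def2-SVP in the gas phase. The path runs in one stage.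

The geometry starts with the bond that must break. Partner B enters the path with a B5-H5 distance of 1.22 Å at the reactant end of the path. The saddle point then has a B5-H5 distance of 1.24 Å at the transition state. The forecast of 1.35 Å for B5-H5 came out 0.11 Å too long. The carbon-boron pair is the next question. The product carries a C4-B5 distance of 1.57 Å at the product end of the path. On the saddle point the same pair stands with a C4-B5 distance of 1.91 Å at the transition state. The forecast of 1.85 Å for C4-B5 came out 0.06 Å too short, which counts as a hit. The new partner of the migrating hydrogen is C2, and the optimised structure shows a C2-H5 distance of 1.99 Å, set against a C2-H5 distance of 1.09 Å at the product end of the path.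

Charges and bond orders come next, and bond orders are Wiberg bond orders in the IAO basis and charges are IAO charges, at B3LYP-D3(BJ)/def2-SVP. Between the two molecules, partner A has given up 0.21 e of charge at the transition state, and partner B has taken up 0.21 e of charge at the transition state. The boron centre shows B5 with a charge of 0.21 e at the reactant end of the path and B5 with a charge of 0.05 e at the transition state. The terminal carbon shows C2 with a charge of -0.15 e at the reactant end of the path and C2 with a charge of -0.04 e at the transition state. For the bonds themselves, the saddle point has a C4-B5 bond order of 0.42, a C2-H5 bond order of 0.07 and a B5-H5 bond order of 0.82. The link between the two alkyne carbons stands with a C4-C2 bond order of 2.42. Measured against the whole path, C4-B5 stands at 40% of its change in bond order. In the same terms, C2-H5 stands at 8% of its change in bond order, and B5-H5 stands at 15% of its change in bond order. On average the three forming and breaking bonds stand at 21% of their change in bond order. The blind forecast that the transition state would be early holds: the saddle point is early.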